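Two reactions stand side by side: the first reaction, `[H]/[N:6]=[NH+:3]\[CH-:12]N.[CH4:4]>>N[CH:12]([NH:3][NH2:6])[CH3:4]`, and the second reaction, `N=[C:7]=[NH:10].N=[C:11]=[NH:8]>>N=[C:7]1[NH:10][C:11](=N)[NH:8]1`.

In the first reaction four atoms carry labels. C12 is a carbon with one hydrogen and an amino group, and it bears the formal negative charge of its molecule. N3, its neighbour, is a nitrogen with one hydrogen and the formal positive charge. N6 stands at the end of the chain, a nitrogen with one hydrogen, joined to N3 by a double bond. C4 is the carbon of methane, and H4 is one of the four hydrogens on C4.

The two formal charges sit on neighbouring atoms, so the molecule as a whole is neutral. Four heavy atoms stand in one unbranched row, N6, N3, C12 and the amino nitrogen, and the chain holds five bonds to hydrogen: one each on N6, N3 and C12, and two on the amino nitrogen. Methane bears no group beyond its hydrogens and has no charge, and with its four the left side has nine bonds to hydrogen.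

Now for what changes. Two bonds form: C12-C4 joins the carbon of methane to the chain, and N6-H4 gives the end nitrogen a second hydrogen. One bond breaks, C4-H4, so H4 passes from carbon to nitrogen and the remainder of methane becomes a methyl group on C12. N3-N6 drops to a single bond. At the saddle point the reacting atoms form a ring of five atoms, and reading round the drawing these are C12, N3, N6, H4 and C4.

The product is one neutral molecule with no formal charge on any atom and no double bond. C12 now holds four different groups: its hydrogen, the amino group, the methyl group built on C4, and N3. N3 keeps its one hydrogen and links C12 to N6, and N6 ends the chain as an amino group, H4 being one of its two hydrogens. The right side again has nine bonds to hydrogen: three on C4, one on C12, two on the amino nitrogen at C12, one on N3 and two on N6. No ring stands in the product.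

In the second reaction four atoms carry labels, and the two molecules are one and the same structure drawn twice. C7 is the middle carbon of one of them, with a double bond to N10 and a double bond to an unlabelled nitrogen. N10 is a nitrogen with one hydrogen. C11 is the middle carbon of the other molecule, with a double bond to N8 and a double bond to an unlabelled nitrogen, and N8 too bears one hydrogen. The unlabelled nitrogens bear one hydrogen each, so the left side has four bonds to hydrogen, and neither molecule carries a formal charge.

Two bonds form here, N10-C11 and C7-N8, and none breaks. N10-C7 drops to a single bond. N8-C11 drops to a single bond. At the saddle point the reacting atoms form a ring of four atoms.

The product holds a ring in which carbon and nitrogen alternate: C7, N10, C11, N8, four atoms in all. Each ring carbon keeps its double bond to an unlabelled nitrogen, which now stands outside the ring. Every hydrogen stays on the nitrogen that bore it, so the right side has four bonds to hydrogen, the same four bonds as on the left.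

Now the two drawings against each other. Each takes two molecules and leaves one, and each makes two new bonds. In the first reaction one new bond joins carbon to carbon and the other joins nitrogen to hydrogen; in the second reaction both new bonds join carbon to nitrogen. The first reaction loses one bond outright, a carbon-hydrogen bond in methane, and the second reaction loses none. The first reaction pairs two different molecules, one of them charged at two atoms and one a bare hydrocarbon, and the second reaction pairs two copies of one uncharged molecule. The first reaction ends in an open chain, the second reaction in a ring. A hydrogen changes atoms in the first reaction; in the second reaction every hydrogen stays in place.

Side by side, one or more of the bonds that form or break in the first reaction end at a hydrogen atom, in the second reaction none does; both start from two molecules and end as one; the two are paired because their electronic barriers lie within 5.0 kcal/mol, their heavy atoms within three, they share no molecule and are not of one class.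

Every atom on the left of each arrow stands again on its right, and each left side is two separate molecules. The level is ωB97M-V/def2-TZVP on geometries from B3LYP-D3(BJ)/def2-SVP in the gas phase throughout; each barrier is counted from the separated molecules. A frequency calculation at B3LYP-D3(BJ)/def2-SVP gives the zero-point and thermal terms; the temperature is 298.15 K.

From electronic energy to free energy, the first reaction's barrier in kcal/mol reads 33.3 (electronic energy), 32.4 (zero-point energy added), 31.5 (enthalpy), 40.8 (free energy, harmonic, 1 atm), 39.2 (free energy, low modes after Grimme, 1 M).

The barrier of the second reaction, kind by kind, in kcal/mol: 33.7 (electronic energy), 35.6 (with zero-point energy), 34.7 (enthalpy), 45.4 (free energy, harmonic, 1 atm), 43.7 (free energy, low modes after Grimme, 1 M).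

Each drawing has two molecules on the left of its arrow and one on the right. From 1 atm to 1 M both free-energy barriers fall by 1.9 kcal/mol at 298.15 K (RT ln 24.46): in each reaction two molecules become one saddle point. What is left of the last step once the standard state is set aside, about +0.3 in the first reaction and about +0.1 kcal/mol in the second, is the low modes' treatment after Grimme.

The two barriers, within 1.0 kcal/mol of each other in electronic energy, lie 4.5 kcal/mol apart in free energy (low modes after Grimme, 1 M), the second reaction's the higher.

Zero-point energy gives -2.8, the step to enthalpy 0.0, the step to free energy -1.4 and the last step +0.1 kcal/mol to the first reaction's barrier less the second's: in sum -4.1 kcal/mol, from -0.4 kcal/mol in electronic energy to -4.5 kcal/mol in free energy (low modes after Grimme, 1 M); a plus raises the first reaction's barrier against the second's.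

The largest of the four parts is that of zero-point energy; among pairs of this kind (a hydrogen at the changing bonds in one reaction alone; both from two molecules to one) drawn as this one is, computed alike, in which one step leads at all, it is that step in 57 of every 100.

Adding zero-point energy moves the first reaction's barrier by -0.9 and the second reaction's by +1.9 kcal/mol: the first reaction's step is the lower by 2.8 kcal/mol.

C4-H4, the bond that breaks, sits in methane, on the left of the arrow, between its carbon and the hydrogen that ends up on N6. In the calculation, above 2,500 cm-1 the first reaction has nine modes in the two separate molecules and eight at the saddle point, the second four and four; in both the first count equals the number of bonds to hydrogen atoms; the first reaction has one such mode fewer at its saddle point and one bond to hydrogen that breaks, C4-H4; the second reaction has none fewer and none that breaks.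

Split into the stretches of the bonds to hydrogen and everything else, of the two zero-point steps the modes above 2,500 cm-1 give -4.1 in the first reaction and -0.1 kcal/mol in the second, 4.0 kcal/mol apart, the lower in the first reaction; all other modes together give +3.2 in the first and +2.0 kcal/mol in the second.

In the pair at hand, where a hydrogen passes from carbon to nitrogen in the first reaction alone, the zero-point step is the lower where a hydrogen is among the atoms whose bonds form or break, as in 67 of 100 pairs of this kind; here every pair of the kind is counted, whichever step leads, and only the two zero-point steps are compared. The modes above 2,500 cm-1 are the stretches of the bonds to hydrogen; in the first reaction the hydrogen whose bond breaks has no such stretch at the saddle point, and that stretch's zero-point energy comes off the barrier; the modes above 2,500 cm-1 put 4.0 kcal/mol between the two zero-point steps, and all other modes together take back 1.2 kcal/mol of it.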